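Notes to self, the reaction as drawn: `CC[C:4](=[O:1])/[CH:9]=[C:6](/C)[O:3][C:7](=O)OC>>CC/[C:4]([O:1][C:7](=O)OC)=[CH:9]/[C:6](C)=[O:3]`.

Start at the left end. C4 is a ketone carbon: it carries the ethyl group, a double bond to O1 and a single bond to C9. C9 bears one hydrogen and is joined by a double bond to C6. C6 carries a methyl group and a single bond to O3. O3 is bonded to C7, the carbonyl carbon of a methyl carbonate group, so C7 holds a carbonyl oxygen and a methoxy oxygen besides O3. The double bond as drawn has C4 and O3 on the same side. Read along the skeleton, that gives one chain with O1 at one end and C7 at the other: O1, C4, C9, C6, O3, C7.

Now the right-hand side. C7 is bonded to O1, and O3 is a ketone oxygen on C6. So the methoxycarbonyl unit has changed oxygens, while the ethyl and methyl groups stay on their carbons. The bookkeeping is short: O1-C7 forms and O3-C7 breaks, so one bond forms and one breaks, both at C7. The stretch in between swaps its pattern of single and double bonds. C4-C9 rises to a double bond and C6-O3 rises to a double bond, while O1-C4 drops to a single bond and C9-C6 drops to a single bond. The new double bond as drawn has O1 and C6 on the same side. No carbon-carbon bond forms or breaks anywhere in this transfer. How high is its saddle point?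

Each number in a solvent rests on single points at the gas-phase geometries, in electronic energy at B3LYP-D3(BJ)/def2-SVP, and is set against the gas phase; the barrier is counted from the minimum at the reactant end of the path; up to 0.5 kcal/mol counts as about the same.

The calculation finds a barrier of 15.5 kcal/mol in the gas phase.

For acetonitrile, the conductor-like model leaves the barrier unchanged to the tenth of a kcal/mol; SMD lowers it by 0.3 kcal/mol: both count as about the same as in the gas phase.

For toluene, the conductor-like model leaves the barrier unchanged to the tenth of a kcal/mol; SMD lowers it by 0.3 kcal/mol: both count as about the same as in the gas phase.

Between the two solvents in the conductor-like model the barrier differs by 0.0 kcal/mol, which counts as about the same.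

Charges are IAO charges.

The labelled atoms are the six of the chain as drawn, O1, C4, C9, C6, O3 and C7: O1-C7 forms and O3-C7 breaks at its ends, and C4-C9, C6-O3, O1-C4 and C9-C6 change between single and double bond.

At the transition state the labelled atoms bear 0.11 e more charge, signs aside, than at the reactant end of the path.

Of every 100 steps computed alike whose labelled atoms bear over 0.10 e more charge, signs aside, at the transition state, acetonitrile in the conductor-like model lowers the barrier in 62, leaves it about the same in 21 and raises it in 17: this step is one of the 21 with about the same barrier; in SMD acetonitrile leaves this step's barrier about the same.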